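Two bonds have to be made in `CC[N-:8]/[N+:2](C)=[N:5]/C.Br[C:9]#[CH:6]>>CC[N:8]1[N:2](C)[N:5](C)[C:9](Br)=[CH:6]1`: N5-C9 and N8-C6. No bond is drawn as breaking. The nitrogen chain of `CC[N-:8]/[N+:2](C)=[N:5]/C` runs N8, N2, N5. N8 carries the ethyl group and the formal negative charge, N2 carries a methyl group and the formal positive charge, and N5 carries another methyl group. N5-N2 is drawn double in this reactant. In `[CH:6]#[C:9]Br` the two carbons are joined by a triple bond, C9-C6; C9 carries the bromine and C6 carries the hydrogen. The product `CC[N:8]1[CH:6]=[C:9](Br)[N:5](C)[N:2]1C` is drawn with no formal charges and with a ring of five atoms: N8, N2, N5, C9 and C6. In that ring N5-N2 drops to a single bond, C9-C6 is drawn double, and N8-N2 is drawn single, as in the reactant.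

As drawn, from left to right, this step is a 1,3-dipolar cycloaddition of an azimine to an alkyne.

Following the path calls for a convention. Unless something else is named, an energy here is an electronic energy at B3LYP-D3(BJ)/def2-SVP in the gas phase, and a barrier is counted from the complex of the two partners. Bond orders are Wiberg bond orders in the IAO basis and charges are IAO charges.

Open are three matters: where on the path the transition state lies, how high it stands, and how far the bond changes have come there. The account runs along the stretch of the path in which the bonds change, read from the reactant end. The atoms to look at are N5 and C9 on one side, N8 and C6 on the other. 1% into the stretch of the path in which the bonds change, the electronic energy at B3LYP-D3(BJ)/def2-SVP in the gas phase stands at 6.9 kcal/mol above the complex of the two partners; N5-C9 is 2.71 Å long (bond order 0.06), N8-C6 is 2.54 Å long (0.07).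

Where does the transition state lie? The transition state lies at 38% of the stretch of the path in which the bonds change. How high does it stand? The calculation gives a barrier in electronic energy above the complex of the two partners at B3LYP-D3(BJ)/def2-SVP in the gas phase that comes to 11.8 kcal/mol. Beside it the calculation also yields a barrier in electronic energy above the complex of the two partners at ωB97M-V/def2-TZVP//B3LYP-D3(BJ)/def2-SVP in the gas phase that comes to 14.7 kcal/mol.

What do N5-C9 and N8-C6 look like at that saddle point? 38% into the stretch of the path in which the bonds change, the electronic energy at B3LYP-D3(BJ)/def2-SVP in the gas phase stands at 11.8 kcal/mol above the complex of the two partners; N5-C9 is 2.28 Å long (bond order 0.26), N8-C6 is 2.17 Å long (0.30). How far have the bond changes come at the transition state? Judged by how far the bond changes have come at the transition state, 26% on average (under 40% early, over 60% late), the transition state is early; the per cent of the stretch says where it lies on the way, which is another measure. The path has a single stage.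

Look again at N5-C9 and N8-C6. 99% into the stretch of the path in which the bonds change, the electronic energy at B3LYP-D3(BJ)/def2-SVP in the gas phase stands at 38.7 kcal/mol below the complex of the two partners; N5-C9 is 1.54 Å long (bond order 0.98), N8-C6 is 1.51 Å long (1.02). At 99% of that stretch the path is not yet at its end: the energy there lies 14.5 kcal/mol above the minimum at the product end of the path. For the step as a whole, the calculation finds a reaction energy in electronic energy between the minima at the two ends of the path at B3LYP-D3(BJ)/def2-SVP in the gas phase that comes to -53.2 kcal/mol.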